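What does "the barrier" mean for this ring closure, when I keep meeting several numbers for one saddle point?

Start with the bonds. In `CC/[CH:2]=[CH:4]/C(=[OH+])[CH:5]=[CH2:6]` one bond has to form, C6-C2, and nothing breaks outright: C6-C5 drops to a single bond, C4-C2 drops to a single bond, the carbon-oxygen bond drops to a single bond, and the bond from C4 to the oxygen-bearing carbon rises to a double bond. The ethyl group stays on C2, the oxygen stays on the unlabelled carbon between C4 and C5, and the positive charge, drawn on that oxygen in the reactant, is drawn on C5 in the product. The product `CC[C@@H]1C=C(O)[CH+]C1` holds a five-membered ring.

One saddle point stands between those two structures. How high is it? What happens to that height when the kind of energy changes, when the method changes on the same structures, and when a medium surrounds the molecule? Let us take these questions in turn.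

A height means nothing until we fix a convention. Unless something else is named, an energy here is an electronic energy at ωB97M-V/def2-TZVP on geometries from B3LYP-D3(BJ)/def2-SVP in the gas phase, and a barrier is counted from the reactant at its lowest located minimum. On that footing the calculation gives a barrier of 21.6 kcal/mol in electronic energy above the reactant at its lowest located minimum at ωB97M-V/def2-TZVP//B3LYP-D3(BJ)/def2-SVP in the gas phase.

Now go through the kinds of energy. Zero-point energy comes in next, and with it the step has a barrier of 20.7 kcal/mol in electronic energy with zero-point energy above the reactant at its lowest located minimum at ωB97M-V/def2-TZVP//B3LYP-D3(BJ)/def2-SVP in the gas phase. Passing to enthalpy, the same saddle point presents a barrier of 20.1 kcal/mol in enthalpy above the reactant at its lowest located minimum at ωB97M-V/def2-TZVP//B3LYP-D3(BJ)/def2-SVP in the gas phase. For free energy, the step has a barrier of 21.7 kcal/mol in free energy (harmonic, 1 atm) above the reactant at its lowest located minimum at ωB97M-V/def2-TZVP//B3LYP-D3(BJ)/def2-SVP in the gas phase.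

The treatment of low modes after Grimme places the entropy of each vibration between that of a harmonic oscillator and that of a free rotor, closer to the rotor the softer the vibration, while zero-point energy and enthalpy stay harmonic. With that treatment the step has a barrier of 21.6 kcal/mol in free energy (low modes after Grimme, 1 atm) above the reactant at its lowest located minimum at ωB97M-V/def2-TZVP//B3LYP-D3(BJ)/def2-SVP in the gas phase.

The standard state is the remaining choice among the kinds of energy, and with it the step has a barrier of 21.7 kcal/mol in free energy (harmonic, 1 M) above the reactant at its lowest located minimum at ωB97M-V/def2-TZVP//B3LYP-D3(BJ)/def2-SVP in the gas phase. Combining that standard state with the low-mode treatment, the step has a barrier of 21.6 kcal/mol in free energy (low modes after Grimme, 1 M) above the reactant at its lowest located minimum at ωB97M-V/def2-TZVP//B3LYP-D3(BJ)/def2-SVP in the gas phase.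

Now keep the geometries and change the method. Keeping the structures of the saddle point and of the minima on both sides as B3LYP-D3(BJ)/def2-SVP gave them, the barrier in electronic energy above the reactant at its lowest located minimum in the gas phase is 23.8 kcal/mol at B3LYP-D3(BJ)/def2-SVP, 21.7 kcal/mol at M06-2X/6-311+G(d,p), 19.8 kcal/mol at PBE0-D3(BJ)/def2-TZVP, 22.5 kcal/mol at ωB97X-D/def2-SVP and 21.6 kcal/mol at ωB97M-V/def2-TZVP. Taking the methods one at a time against the level that supplied the structures, in electronic energy in the gas phase, the change from B3LYP-D3(BJ)/def2-SVP to M06-2X/6-311+G(d,p)//B3LYP-D3(BJ)/def2-SVP lowers the barrier, counted from the reactant at its lowest located minimum, by 2.1 kcal/mol. Next, in electronic energy in the gas phase, the change from B3LYP-D3(BJ)/def2-SVP to PBE0-D3(BJ)/def2-TZVP//B3LYP-D3(BJ)/def2-SVP lowers the barrier, counted from the reactant at its lowest located minimum, by 4.0 kcal/mol. Likewise, in electronic energy in the gas phase, the change from B3LYP-D3(BJ)/def2-SVP to ωB97X-D/def2-SVP//B3LYP-D3(BJ)/def2-SVP lowers the barrier, counted from the reactant at its lowest located minimum, by 1.3 kcal/mol.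

Last comes the surrounding medium, with four continuum models set beside the gas phase. For the first solvent, going from the gas phase to a conductor-like polarizable continuum model of toluene at B3LYP-D3(BJ)/def2-SVP, in electronic energy, lowers the barrier, counted from the reactant at its lowest located minimum, by 1.4 kcal/mol. With the other model of that solvent, going from the gas phase to the SMD (solvation model based on density) continuum model of toluene at B3LYP-D3(BJ)/def2-SVP, in electronic energy, lowers the barrier, counted from the reactant at its lowest located minimum, by 2.1 kcal/mol. For the second solvent, going from the gas phase to a conductor-like polarizable continuum model of acetonitrile at B3LYP-D3(BJ)/def2-SVP, in electronic energy, lowers the barrier, counted from the reactant at its lowest located minimum, by 2.3 kcal/mol. With the other model of that solvent, going from the gas phase to the SMD (solvation model based on density) continuum model of acetonitrile at B3LYP-D3(BJ)/def2-SVP, in electronic energy, lowers the barrier, counted from the reactant at its lowest located minimum, by 3.4 kcal/mol.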